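A: Take `C/[CH:9]=[CH:5]/[CH2:2][CH2:1]/[CH:4]=[CH:7]/[N+](=O)[O-]`: a methyl group sits on C9, a nitro group sits on C7, and each of these two carbons is one end of a double bond drawn trans.

B: And the atoms next to them?

A: C9 is double-bonded to C5 and C7 to C4, and C5 and C4 each carry a hydrogen and a methylene group. The two methylene carbons, C2 and C1, are bonded to each other, so one unbroken chain of six carbons runs from C9 to C7, with the nitro group on one end and the methyl group on the other.

B: What does the arrow do to that chain?

A: The step is drawn as `C/[CH:9]=[CH:5]/[CH2:2][CH2:1]/[CH:4]=[CH:7]/[N+](=O)[O-]>>C[C@H:9]([CH:5]=[CH2:2])[C@@H:7]([N+](=O)[O-])[CH:4]=[CH2:1]`. The two ends of the chain join: C9-C7 forms, and C2-C1, the bond between the methylene carbons, breaks.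

B: Then the double bonds must shift.

A: They do. C5-C2 rises to a double bond and C1-C4 rises to a double bond, while C9-C5 drops to a single bond and C4-C7 drops to a single bond.

B: What happens to the two substituents?

A: They stay where they are, the methyl group on C9 and the nitro group on C7. Each of these carbons now carries a hydrogen, its original group, a vinyl group and the other carbon: four different substituents, so two stereocentres stand side by side in `[CH2:2]=[CH:5][C@@H:9](C)[C@H:7]([CH:4]=[CH2:1])[N+](=O)[O-]`. The former methylene carbons are the terminal ends of the vinyl groups, C2 in the one on C9 and C1 in the one on C7.

B: And the saddle point between the two structures?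

A: There the reacting atoms C9, C5, C2, C1, C4 and C7 form a ring of six atoms, in the shape of a boat.

B: No structure was relaxed in a solvent: each number there rests on single points at the gas-phase geometries and is set against the gas phase; energies are electronic, at B3LYP-D3(BJ)/def2-SVP, the barrier counted from the minimum at the reactant end of the path; 0.5 kcal/mol or less counts as about the same.

A: The calculation gives the step a barrier of 35.8 kcal/mol in the gas phase.

B: With the conductor-like model, acetonitrile lowers the barrier by 0.9 kcal/mol; toluene lowers it by 0.4 kcal/mol: the second counts as about the same as in the gas phase.

A: With SMD, acetonitrile leaves the barrier unchanged to the tenth of a kcal/mol; toluene raises it by 0.9 kcal/mol: the first counts as about the same as in the gas phase.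

B: Reactant and product are isomers as drawn.

A: The two continuum models part most for toluene: SMD gives a barrier 1.3 kcal/mol higher than the conductor-like model.

B: The charges are IAO charges.

A: The labelled atoms are C9, C5, C2, C1, C4 and C7, the carbons of the chain as drawn, and at them C9-C7 forms, C2-C1 breaks, C5-C2 and C1-C4 rise to a double bond, and C9-C5 and C4-C7 drop to a single bond.

B: The labelled atoms bear about as much charge, whatever its sign, at the transition state as at the reactant end of the path.

A: Of every 100 steps computed alike whose labelled atoms bear about as much charge, signs aside, at the transition state, acetonitrile in the conductor-like model lowers the barrier in 48, leaves it about the same in 35 and raises it in 17: this step is one of the 48 with the lower barrier; in SMD acetonitrile leaves this step's barrier about the same. With the geometries unchanged, a better level, ωB97M-V/def2-TZVP, gives this step a gas-phase barrier of 44.6 kcal/mol.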